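Look at this step and ask which bonds have to be made and broken: `CO[B:6](OC)[CH2:5]/[CH:8]=[CH:9]\C.C[CH:4]=[O:2]>>CO[B:6](OC)[O:2][C@@H:4](C)[C@H:9](C)[CH:8]=[CH2:5]`. The step drawn here, read from left to right, is an allylboration of an aldehyde. C9-C4 forms, B6-O2 forms, and C5-B6 breaks: two new bonds, one lost. What else changes in the drawing? O2-C4 drops to a single bond, C9-C8 drops to a single bond, and C8-C5 rises to a double bond. What are the two molecules on the left? One is a boronic ester: B6 carries two methoxy groups and the methylene carbon C5 of a butenyl chain. The double bond of that chain joins C8, which bears C5, to C9, which bears a methyl group, and C5 and that methyl group stand cis across it as drawn. The other molecule is acetaldehyde, where C4 carries a methyl group and a hydrogen and is doubly bonded to O2. And on the right? You have a single molecule, a borate ester, with three oxygens on B6: those of the two methoxy groups and O2. C8 and C5 form a vinyl group on C9. C4 and C9 are both stereocentres in this product, each with four different groups, and the drawing fixes the configuration of both. A reaction energy is the difference between the separate, relaxed molecules of the two sides; all energies are electronic energies in the gas phase; the two levels differ in how the energy is computed, not in the structures: the geometries are those of B3LYP-D3(BJ)/def2-SVP. From B3LYP-D3(BJ)/def2-SVP to B3LYP-D3(BJ)/def2-TZVP this step's reaction energy goes from -44.0 kcal/mol to -38.9 kcal/mol: a shift of +5.1 kcal/mol. For this class (98 counted steps), the shift has a median of +6.1 kcal/mol, eight of ten from +5.1 kcal/mol to +6.9 kcal/mol; this step is among those counted and lies at the lower end of that span. With a further step of this class in hand, add 6.1 kcal/mol to its reaction energy at B3LYP-D3(BJ)/def2-SVP to estimate the one at B3LYP-D3(BJ)/def2-TZVP; 1.0 kcal/mol is the margin, as far as that span reaches from the median; what the margin covers is the shift's spread among the counted steps, not the error of either level. On this step: -44.0 kcal/mol plus 6.1 kcal/mol gives -37.9 kcal/mol; the calculation at B3LYP-D3(BJ)/def2-TZVP has -38.9 kcal/mol; the two values lie 1.0 kcal/mol apart, inside the margin.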